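`[CH2:8]=[CH:4][CH:7]=[CH2:1].O=C(C(F)(F)F)[C:9]1=[CH:3]CCC1`

Six atoms make up the ring in which the bonds change: C8, C4, C7, C1, C3 and C9. The step as drawn is `[CH2:8]=[CH:4][CH:7]=[CH2:1].O=C(C(F)(F)F)[C:9]1=[CH:3]CCC1>>O=C(C(F)(F)F)[C@@:9]12CCC[C@@H:3]1[CH2:1][CH:7]=[CH:4][CH2:8]2`.

As drawn, from left to right, this step is a Diels-Alder reaction. The ring that holds the reacting double bond sits under the diene's two inner atoms, and the group on that ring's reacting carbon points away from them.

Which bonds does the drawing change? In the open-chain molecule, the double bonds are C8-C4 and C7-C1. In the cyclic molecule, the double bond is C9-C3, and C9 carries the carbonyl group with its trifluoromethyl group. C8-C9 forms and C1-C3 closes the new ring. C8-C4, C7-C1 and C9-C3 each drop to a single bond, and C4-C7 rises to a double bond.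

How high is the barrier to these changes? Here the level is ωB97M-V/def2-TZVP//B3LYP-D3(BJ)/def2-SVP in the gas phase, energies are told in electronic energy and a barrier is measured from the separated molecules, save where something else is named. The calculation gives the step an 18.0 kcal/mol barrier above the separated molecules, in electronic energy at ωB97M-V/def2-TZVP//B3LYP-D3(BJ)/def2-SVP in the gas phase.

Does that figure belong to the saddle point alone, or also to the level that produced it? On the geometries optimised at B3LYP-D3(BJ)/def2-SVP, the saddle point's and those of the minima on both sides, the barrier in electronic energy above the separated molecules in the gas phase comes to 10.1 kcal/mol at B3LYP-D3(BJ)/def2-SVP, 12.6 kcal/mol at M06-2X/6-31G(d), 17.1 kcal/mol at M06-2X/def2-TZVP, 16.2 kcal/mol at ωB97X-D/6-311+G(d,p) and 18.0 kcal/mol at ωB97M-V/def2-TZVP.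

How far does each of these stand from the level that produced the geometries? The answer comes one level at a time. With B3LYP-D3(BJ)/def2-SVP as the reference, M06-2X/6-31G(d)//B3LYP-D3(BJ)/def2-SVP gives a barrier, counted from the separated molecules, that is 2.5 kcal/mol higher, in electronic energy in the gas phase. Next, with B3LYP-D3(BJ)/def2-SVP as the reference, M06-2X/def2-TZVP//B3LYP-D3(BJ)/def2-SVP gives a barrier, counted from the separated molecules, that is 7.0 kcal/mol higher, in electronic energy in the gas phase. For the third comparison, with B3LYP-D3(BJ)/def2-SVP as the reference, ωB97X-D/6-311+G(d,p)//B3LYP-D3(BJ)/def2-SVP gives a barrier, counted from the separated molecules, that is 6.1 kcal/mol higher, in electronic energy in the gas phase.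

Do surroundings around the molecules move the barrier? Three continuum models answer this question, each at the level of the geometries. For the first model, at B3LYP-D3(BJ)/def2-SVP, in electronic energy, a conductor-like polarizable continuum model of acetonitrile in place of the gas phase moves the barrier, counted from the separated molecules, by 0.4 kcal/mol: the two values count as about the same. For the second model, at B3LYP-D3(BJ)/def2-SVP, in electronic energy, the SMD (solvation model based on density) continuum model of acetonitrile in place of the gas phase moves the barrier, counted from the separated molecules, by 0.7 kcal/mol: the two values count as about the same. For the third model, at B3LYP-D3(BJ)/def2-SVP, in electronic energy, a conductor-like polarizable continuum model of toluene in place of the gas phase moves the barrier, counted from the separated molecules, by 0.3 kcal/mol: the two values count as about the same.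

Where does the step lead? Beyond the saddle point stands the product `O=C(C(F)(F)F)[C@]12CC=CC[C@H]1CCC2`, with its new ring closed. The calculation finds a reaction energy of -35.6 kcal/mol between the minima at the two ends of the path, in electronic energy at B3LYP-D3(BJ)/def2-SVP in the gas phase. The step shows a reaction energy of -39.2 kcal/mol between the minima at the two ends of the path, in electronic energy at ωB97M-V/def2-TZVP//B3LYP-D3(BJ)/def2-SVP in the gas phase.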